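The 4-nitrophenyl member is `C[C@H:8](c1ccc([N+](=O)[O-])cc1)[c:4]1[n:1][o:3][c:2](=O)[o:6]1>>C[C@H:8](c1ccc([N+](=O)[O-])cc1)[N:1]=[C:4]=[O:6].O=[C:2]=[O:3]`, and the trifluoroacetyl member is `C[C@@H:8](C(=O)C(F)(F)F)[c:4]1[n:1][o:3][c:2](=O)[o:6]1>>C[C@@H:8](C(=O)C(F)(F)F)[N:1]=[C:4]=[O:6].O=[C:2]=[O:3]`.

The pair shown is made of two reactions of a single class: each time, from left to right as drawn, a loss of carbon dioxide from a dioxazolone to an isocyanate (the Lossen type).

Single change between the two structures: the group on C8 is 4-nitrophenyl in the 4-nitrophenyl member and trifluoroacetyl in the trifluoroacetyl member. Left-hand side, each member: one molecule, built on a five-membered ring of N1, O3, C2, O6 and C4. C2 carries a carbonyl oxygen outside the ring, and C4 carries C8. Right-hand side, each member: two molecules, an isocyanate and carbon dioxide. The five ring atoms divide over the two products: N1, C4 and O6 in the isocyanate, C2 and O3 in carbon dioxide. The carbonyl oxygen on C2 stands in carbon dioxide as well. In the isocyanate, C8 bears N1, then C4, then O6.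

Bond bookkeeping, the same for both members. One bond is new: C8-N1 forms. Three are gone: C8-C4 breaks, N1-O3 breaks and C2-O6 breaks. Two single bonds of the ring are drawn double on the right-hand side: C4-O6 rises to a double bond in the isocyanate, and O3-C2 rises to a double bond in carbon dioxide.

The changed group sits on C8, itself an atom whose bonds change. On the left-hand side C8 links it to C4 of the ring; on the right-hand side C8 links it to N1 of the isocyanate.

Right-hand side less left-hand side, taken between the separate, relaxed molecules of the two sides: that is either member's reaction energy; structures are not part of the comparison: reactants and products are those optimised at B3LYP-D3(BJ)/def2-SVP for both levels; two reaction energies within 1.0 kcal/mol of each other are too close to call; otherwise the more negative one is named as the lower; only the level changes; the reaction energies stay electronic and in the gas phase.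

At B3LYP-D3(BJ)/def2-SVP, -40.9 kcal/mol is computed as the reaction energy of the 4-nitrophenyl member, -42.6 kcal/mol as that of the trifluoroacetyl member; the two differ by 1.7 kcal/mol, with the trifluoroacetyl member the lower.

The reaction energies at B3LYP-D3(BJ)/def2-TZVP are -45.1 kcal/mol (the 4-nitrophenyl member) and -47.2 kcal/mol (the trifluoroacetyl member); the two differ by 2.1 kcal/mol, with the trifluoroacetyl member the lower.

Subtracting the 4-nitrophenyl member's reaction energy from the trifluoroacetyl member's gives the energy of a formal exchange: the trifluoroacetyl member's reaction forwards, the 4-nitrophenyl member's backwards.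

The 4-nitrophenyl member's reaction energy shifts by -4.2 kcal/mol between B3LYP-D3(BJ)/def2-SVP and B3LYP-D3(BJ)/def2-TZVP; the trifluoroacetyl member's shifts by -4.6 kcal/mol: the difference goes from -1.7 kcal/mol to -2.1 kcal/mol, a change of 0.4 kcal/mol.

For this class the count runs over 269 pairs, which draw on 190 reactions: one reaction energy shifts by 3.8 kcal/mol and a pair's difference by 0.1 kcal/mol (median sizes); in eight pairs out of ten the difference changes by 0.3 kcal/mol at most; a lower member can be named at B3LYP-D3(BJ)/def2-SVP in 104 pairs: at B3LYP-D3(BJ)/def2-TZVP the same member is lower in 101, the other in none, and the call is too close in 3; this pair is one of the pairs counted for the class.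

If a further pair from the class is to be judged, the difference at B3LYP-D3(BJ)/def2-SVP is kept as the estimate at B3LYP-D3(BJ)/def2-TZVP, with 0.3 kcal/mol either way covering eight cases out of ten; in 101 of the 104 ranked pairs the lower member stays the same; one reaction energy alone shifts by 3.8 kcal/mol in the median, at least double the 0.1 kcal/mol of a difference; the accuracy of either level is not what these counts test.

In this pair the difference changes by 0.4 kcal/mol, outside the rule's 0.3 kcal/mol; the trifluoroacetyl member stays the lower member, at B3LYP-D3(BJ)/def2-SVP and at B3LYP-D3(BJ)/def2-TZVP.

How often such an estimate holds was counted on some computed cases of the class; for further cases it may hold less often.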